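In `CCC(=O)[C@H:1]1[CH:6]=[C:3](C(F)(F)F)[O:7]1>>CCC(=O)/[CH:1]=[CH:6]/[C:3](C(F)(F)F)=[O:7]`, a propanoyl group and one hydrogen sit on C1, the saturated ring carbon and the one stereocentre as drawn. The carbonyl carbon of that group is bonded directly to C1, which places a carbon-oxygen double bond right next to the ring. A trifluoromethyl group sits on C3, and C6, the carbon between C1 and C3, carries one hydrogen. The reactant is a four-membered ring of three carbons and one oxygen, with one carbon-carbon double bond inside the ring. O7 links C1 to C3, and C3 and C6 are the two ends of the ring double bond. The ring opens at a single bond: O7-C1 breaks. In the same step, O7-C3 rises to a double bond, C3-C6 drops to a single bond and C6-C1 rises to a double bond. The product is an open chain in which C3 now bears a doubly bonded oxygen as a ketone carbon, while C1 and C6, each with one hydrogen, are joined by a new double bond drawn in the (E) form, and C1 is a stereocentre no longer.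

This reaction's class has a card (a summary in numbers, counted over reactions of one class), which rests on 54 reactions of our own computing; each is, as drawn, a four-electron ring opening of a 2H-oxete; all of them start from a 2H-oxete with a group at position 2, the saturated carbon, a 3-methyl or 4-methyl-2H-oxete with a group at position 2, a 2-methyl-2H-oxete with a group at position 3 or 4, or a 2H-oxete with a trifluoromethyl group at position 4 and a group at position 2; where a reaction has more than one path, the card counts the one that forms the new stereogenic double bond in the (E) form. Electronic energies throughout, at ωB97M-V/def2-TZVP//B3LYP-D3(BJ)/def2-SVP in the gas phase; barriers are measured from the minimum at the reactant end of the path. The barriers on the card centre on a median of 21.2 kcal/mol and, for eight of ten, stay between 15.2 kcal/mol and 27.5 kcal/mol. For a member left out, the estimate by the others' median lies 3.9 kcal/mol from its calculated barrier on the mean; it comes within two kcal/mol for 31% of the members. For this reaction, left out of the count, the card says 21.1 kcal/mol. Calculated, this reaction's barrier is 28.2 kcal/mol. Among the card's barriers this one lies over the upper end of the span that holds eight of ten. Estimate and calculation lie 7.1 kcal/mol apart, the estimate too low; on the mean the card errs by 3.9 kcal/mol, so this miss is the larger. At the saddle point, O7-C1: between 1.96 Å and 2.01 Å in eight of ten of the card's reactions, 1.98 Å by the card's estimate, 1.99 Å in the calculation.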